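Which new bond of this ring does the path build first? Here is the step as drawn, to read atom by atom: `C[N+:3](=[CH2:1])[N-:8]C(=O)C(F)(F)F.NC(=O)[CH:7]=[CH2:9]>>C[N:3]1[CH2:1][CH2:9][C@H:7](C(N)=O)[N:8]1C(=O)C(F)(F)F`. The step drawn here, read from left to right, is a 1,3-dipolar cycloaddition of an azomethine imine to an alkene. Partner A is `[CH2:1]=[N+:3](C)[N-:8]C(=O)C(F)(F)F`, which bears C1, N3 and N8, and partner B is `[CH2:9]=[CH:7]C(N)=O`, which bears C7 and C9.

Now read the structures. In partner A, N3 carries a methyl group and a formal positive charge and is double-bonded to C1, a methylene end. N8 carries the formal negative charge and an acyl group that ends in a trifluoromethyl group. In partner B, C7 bears the carbamoyl group and C9 is the methylene end. Two bonds form, C1-C9 and N8-C7. C1-N3 drops to a single bond, and so does C9-C7. The product is a five-membered ring.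

Does an intermediate stand on the way? The path runs in one stage. The saddle point is the exo form, in which the carbamoyl C=O lies s-cis to the reacting C9-C7 double bond, and it has a single imaginary frequency of 375i cm-1. What are its forming bonds like? The optimised structure has C1-C9 at 2.05 Å and N8-C7 at 2.40 Å at the transition state. For scale, you find a C1-C9 distance of 1.54 Å at the product end of the path and an N8-C7 distance of 1.48 Å.

How far has each bond come? By bond order is meant the Wiberg bond order in the IAO basis, by charge the IAO charge, at B3LYP-D3(BJ)/def2-SVP. You read off a bond order of 0.44 for C1-C9 at the transition state and a bond order of 0.22 for N8-C7. On average the two forming bonds stand at 33% of their change in bond order, and this is an early transition state. Along the path N8-C7 lags behind C1-C9.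

Which partner gives electrons? Partner B has given up 0.03 e of charge at the transition state.

Now for the energies: unless the sentence names something else, read every energy as electronic energy at ωB97M-V/def2-TZVP on geometries from B3LYP-D3(BJ)/def2-SVP in the gas phase and every barrier as measured from the complex of the two partners. What does it cost to bend each partner into shape? The electronic distortion energy of partner B at B3LYP-D3(BJ)/def2-SVP in the gas phase, 7.5 kcal/mol, is smaller than that of partner A, 15.6 kcal/mol. Set beside this, the calculation has an electronic interaction energy of -25.4 kcal/mol between the two distorted partners at the transition state at B3LYP-D3(BJ)/def2-SVP in the gas phase.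

How high is the climb? The step needs a 13.1 kcal/mol barrier above the complex of the two partners, in electronic energy at ωB97M-V/def2-TZVP//B3LYP-D3(BJ)/def2-SVP in the gas phase. And where does it end? The path closes with a reaction energy of -33.5 kcal/mol between the minima at the two ends of the path, in electronic energy at ωB97M-V/def2-TZVP//B3LYP-D3(BJ)/def2-SVP in the gas phase.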